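`CC(C)/[CH:6]=[S+:5]/[O-:7].CC(=O)[C:1]#[CH:3]`

The ring of five atoms in which the bonds change at the transition state consists of C1, C3, O7, S5 and C6, and the step that it belongs to is `CC(C)/[CH:6]=[S+:5]/[O-:7].CC(=O)[C:1]#[CH:3]>>CC(=O)[C:1]1=[CH:3][O:7][S:5][C@H:6]1C(C)C`. Two molecules supply these atoms. In `CC(C)/[CH:6]=[S+:5]/[O-:7]` a chain of three atoms, C6, S5 and O7, is drawn with a double bond between C6 and S5 and a single bond between S5 and O7. S5 bears a formal positive charge and O7 a formal negative charge, so the molecule as a whole is neutral. C6 carries one hydrogen and an isopropyl group. In `[CH:3]#[C:1]C(C)=O` two atoms take part, C1 and C3, joined by a triple bond: C1 bears the acetyl group, and C3 is the terminal carbon with its hydrogen. The chain therefore offers its two ends, C6 and O7, to the two ends of the triple bond. The drawn product settles which end meets which: C6 is bonded to C1, the carbon with the acetyl group, and O7 is bonded to C3, the carbon with the hydrogen. Reading the two sides of the arrow atom by atom, C6-C1 forms and O7-C3 forms. C6-S5 drops to a single bond, and C1-C3 drops to a double bond. S5-O7 is drawn as a single bond on both sides of the arrow, while the formal charges on S5 and O7 are gone from the drawing of the product. That product, `CC(=O)[C:1]1=[CH:3][O:7][S:5][C@H:6]1C(C)C`, is a five-membered ring of three carbons, one oxygen and one sulfur, with the oxygen and the sulfur adjacent. S5 is bonded to O7 and C6 alone. C6 now has four different substituents, and the product is drawn with a single configuration at that carbon. Each atom of both reactants is kept, and each hydrogen stays on its carbon. How high is the barrier of this step?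

Energies are electronic, at B3LYP-D3(BJ)/def2-SVP; the barrier is counted from the complex of the two partners; each number in a solvent rests on single points at the gas-phase geometries and is set against the gas phase; 0.5 kcal/mol or less counts as about the same. For this step the calculation finds a barrier of 14.8 kcal/mol in the gas phase. In the conductor-like model acetonitrile lowers the barrier by 1.0 kcal/mol and toluene lowers it by 0.5 kcal/mol: the second counts as about the same as in the gas phase. In SMD acetonitrile lowers the barrier by 1.2 kcal/mol and toluene lowers it by 0.2 kcal/mol: the second counts as about the same as in the gas phase. Which of the two continuum models is used, the conductor-like one or SMD, moves the barrier by no more than 0.5 kcal/mol for either solvent. By charge is meant the IAO charge. The labelled atoms as drawn are C1, C3, C6, S5 and O7, and the bonds that change at them are the new C6-C1 and O7-C3, along with C6-S5, C1-C3 and S5-O7. The labelled atoms bear 0.42 e less charge, whatever its sign, at the transition state than at the reactant end of the path. Take 100 steps computed alike whose labelled atoms bear over 0.10 e less charge, signs aside, at the transition state: acetonitrile in the conductor-like model lowers the barrier in 31 of them, leaves it about the same in 37 and raises it in 32; this step is among the 31 with the lower barrier; in SMD acetonitrile lowers this step's barrier. The def2-SVP basis is too small for the bonds of oxidised sulfur. For steps of this kind the more reliable ωB97M-V/def2-TZVP puts the gas-phase barrier about 7 kcal/mol higher than B3LYP-D3(BJ)/def2-SVP does, which would make it about 22 kcal/mol for this step.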